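A: The bonds to make and break in `CC(=O)N(C)[c:8]1[cH:2][cH:4][c:6]([O:1][CH2:13][CH:10]=[CH2:12])[cH:9][cH:5]1>>CC(=O)N(C)[C:8]1=[CH:2][C@@H:4]([CH2:12][CH:10]=[CH2:13])[C:6](=[O:1])[CH:9]=[CH:5]1` are C4-C12, which forms, and O1-C13, which breaks.

B: What kind of step is that?

A: The step drawn here, read from left to right, is a Claisen-type [3,3]-sigmatropic rearrangement of an allyl vinyl or allyl aryl ether, sulfide or amine.

B: Walk me through the atoms.

A: O1 sits on C6 of the six-membered ring and carries the chain C13, C10, C12, with C12 as the terminal alkene carbon. C4 is a ring carbon bonded to C6, and it keeps its hydrogen. C8, across the ring from C6, bears the amide nitrogen.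

B: What else changes in the drawing?

A: C6-O1 rises to a double bond. C13-C10 rises to a double bond, and C10-C12 drops to a single bond. In the product, C4 carries the chain through C12, and C13 is now the terminal alkene carbon.

B: Where does the geometry come from?

A: The saddle point and the minima on both sides were optimised at B3LYP-D3(BJ)/def2-SVP, and the saddle point has the chair shape. Every other level is a single point on those geometries.

B: Then three questions stay open. How high is the barrier at each level? What reaction energy does each level give? And how far does each barrier lie from the one at the geometry's own level?

A: First the convention: unless something else is named, an energy here is an electronic energy at B3LYP-D3(BJ)/def2-SVP in the gas phase and a barrier is counted from the reactant at its lowest located minimum. For this saddle point the calculation has a barrier of 35.9 kcal/mol above the reactant at its lowest located minimum, in electronic energy at B3LYP-D3(BJ)/def2-SVP in the gas phase.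

B: And the single points, one at a time?

A: The first of them yields a barrier of 41.2 kcal/mol above the reactant at its lowest located minimum, in electronic energy at M06-2X/6-311+G(d,p)//B3LYP-D3(BJ)/def2-SVP in the gas phase. With the next basis set comes a barrier of 42.4 kcal/mol above the reactant at its lowest located minimum, in electronic energy at M06-2X/def2-TZVP//B3LYP-D3(BJ)/def2-SVP in the gas phase. Moving on to another functional, we have a barrier of 39.3 kcal/mol above the reactant at its lowest located minimum, in electronic energy at PBE0-D3(BJ)/def2-SVP//B3LYP-D3(BJ)/def2-SVP in the gas phase. The remaining single point yields a barrier of 40.8 kcal/mol above the reactant at its lowest located minimum, in electronic energy at ωB97X-D/6-311+G(d,p)//B3LYP-D3(BJ)/def2-SVP in the gas phase.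

B: Now the two ends of the step, in the same sequence.

A: From the optimised minima the calculation obtains a reaction energy of 12.2 kcal/mol between the reactant and the product, each at its lowest located minimum, in electronic energy at B3LYP-D3(BJ)/def2-SVP in the gas phase. The first single point yields a reaction energy of 11.6 kcal/mol between the reactant and the product, each at its lowest located minimum, in electronic energy at M06-2X/6-311+G(d,p)//B3LYP-D3(BJ)/def2-SVP in the gas phase. Next comes a reaction energy of 13.0 kcal/mol between the reactant and the product, each at its lowest located minimum, in electronic energy at M06-2X/def2-TZVP//B3LYP-D3(BJ)/def2-SVP in the gas phase. Then there is a reaction energy of 12.1 kcal/mol between the reactant and the product, each at its lowest located minimum, in electronic energy at PBE0-D3(BJ)/def2-SVP//B3LYP-D3(BJ)/def2-SVP in the gas phase. The remaining level yields a reaction energy of 9.3 kcal/mol between the reactant and the product, each at its lowest located minimum, in electronic energy at ωB97X-D/6-311+G(d,p)//B3LYP-D3(BJ)/def2-SVP in the gas phase.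

B: Back to the saddle point. What separates each barrier from the one at the geometry's own level?

A: Taking the first single point, from B3LYP-D3(BJ)/def2-SVP to M06-2X/6-311+G(d,p)//B3LYP-D3(BJ)/def2-SVP the barrier, counted from the reactant at its lowest located minimum, rises by 5.3 kcal/mol; both barriers are in electronic energy in the gas phase. With the next basis set, from B3LYP-D3(BJ)/def2-SVP to M06-2X/def2-TZVP//B3LYP-D3(BJ)/def2-SVP the barrier, counted from the reactant at its lowest located minimum, rises by 6.5 kcal/mol; both barriers are in electronic energy in the gas phase. For the third single point, from B3LYP-D3(BJ)/def2-SVP to PBE0-D3(BJ)/def2-SVP//B3LYP-D3(BJ)/def2-SVP the barrier, counted from the reactant at its lowest located minimum, rises by 3.4 kcal/mol; both barriers are in electronic energy in the gas phase. And for the remaining one, from B3LYP-D3(BJ)/def2-SVP to ωB97X-D/6-311+G(d,p)//B3LYP-D3(BJ)/def2-SVP the barrier, counted from the reactant at its lowest located minimum, rises by 4.9 kcal/mol; both barriers are in electronic energy in the gas phase.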